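How high is the barrier when this azide meets this alkene, and what does the transition state look like, if you start from the structures alone?

Let us begin with what the forecaster could see and what it could not. It could see the drawn structures, the bonds that change, the level, the medium and the question, but it could see no number from the calculation. You can start from the same view: `C=C[N:4]=[N+:2]=[N-:9].CS(=O)(=O)[C:6](C)=[CH2:7]>>C=C[N:4]1[N:2]=[N:9][C@@:6](C)(S(C)(=O)=O)[CH2:7]1`

As drawn, from left to right, this step is a 1,3-dipolar cycloaddition of an azide to an alkene. Partner A is `C=C[N:4]=[N+:2]=[N-:9]`, which bears N2, N4 and N9, and partner B is `[CH2:7]=[C:6](C)S(C)(=O)=O`, which bears C6 and C7.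

Read the drawing slowly. In partner A the three nitrogens form a chain: N4 carries the vinyl group, N2 stands in the middle and N9 is the free end. In partner B, C7 is a bare methylene end, while C6 carries a methyl group and a methylsulfonyl group. Two bonds form, N4-C7 and N9-C6, and they close a ring of five atoms: N4, N2, N9, C6 and C7. C7-C6 drops to a single bond. N4-N2 drops to a single bond as well. The vinyl group stays outside the ring, on N4, and C6 ends up bonded to N9, C7, the methyl carbon and sulfur.

Now the forecast. The forecaster reasoned that the sulfonyl group should pull electrons out of the alkene and lower its empty orbital. It expected this to help the barrier. It expected the two groups on C6 to hurt the barrier. From these two effects the forecaster inferred a figure for the barrier. The forecaster expected N9-C6 to stay long at the transition state because C6 would carry both groups. It thought that N4 would reach the more exposed C7 with a shorter and more developed bond. The forecaster concluded that both bonds would still be long, and it judged the transition state to be central in overall progress.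

Now to the calculation, one item at a time. What sort of point is the transition state? The optimised structure is a saddle point with a single imaginary frequency of 354i cm-1, and the path runs in one stage.

Take the bond at the methylene end. The saddle point has N4-C7 measuring 2.13 Å at the transition state, and the forecast of 2.15 Å for N4-C7 came out 0.02 Å too long, which counts as a hit. Now the bond at the substituted carbon. The same structure has N9-C6 measuring 2.22 Å, and the forecast of 2.40 Å for N9-C6 came out 0.18 Å too long. N4-C7 at the transition state, 2.13 Å, is shorter than N9-C6, 2.22 Å. As a yardstick, the ring in the product has N4-C7 measuring 1.46 Å at the product end of the path and N9-C6 measuring 1.48 Å. In the imaginary mode, N4-C7 makes up 39% of the stretching of the two forming bonds in the imaginary mode, and N9-C6 makes up 61% of the stretching of the two forming bonds in the imaginary mode.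

To put the bonds on one scale, the bond orders are of Wiberg's kind, in the IAO basis and the charges are IAO charges, at B3LYP-D3(BJ)/def2-SVP. On that scale the saddle point carries a bond order of 0.33 for N4-C7 at the transition state and a bond order of 0.31 for N9-C6. The bonds of the old framework stand at a bond order of 1.42 for N4-N2, a bond order of 1.55 for C7-C6 and a bond order of 2.11 for N2-N9. N4-C7 has covered 34% of the way to its product bond order, and N9-C6 has covered 31% of the way to its product bond order. At the transition state, N4-C7 and N9-C6 are about equally far along, with a synchronicity of 0.95 at the transition state. The two forming bonds have made 33% of their change in bond order on average at the transition state, and the blind forecast that the transition state would be central does not hold: this is an early transition state. At this saddle point the partners carry a net charge of -0.02 e on partner A at the transition state and a net charge of 0.02 e on partner B at the transition state.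

What does the climb cost? For the energies, the level is ωB97M-V/def2-TZVP//B3LYP-D3(BJ)/def2-SVP in the gas phase, the energies are given in electronic energy and a barrier is counted from the complex of the two partners, unless something else is named. Start with the orbitals of the two partners: the gap from the HOMO of partner B to the LUMO of partner A at B3LYP-D3(BJ)/def2-SVP, 6.6 eV, is larger than the gap from the HOMO of partner A to the LUMO of partner B at B3LYP-D3(BJ)/def2-SVP, 5.7 eV. Next comes the price of reshaping each partner, where the electronic distortion energy of partner B at B3LYP-D3(BJ)/def2-SVP in the gas phase, 8.4 kcal/mol, is smaller than that of partner A, 19.1 kcal/mol. Once reshaped, the partners meet with an electronic interaction energy of -15.8 kcal/mol between the two distorted partners at the transition state at B3LYP-D3(BJ)/def2-SVP in the gas phase. The 19.1 kcal/mol of electronic energy to distort partner A, the 8.4 kcal/mol of electronic energy to distort partner B and the electronic interaction energy of -15.8 kcal/mol between them add up to the barrier of 11.7 kcal/mol in electronic energy above the separated molecules at B3LYP-D3(BJ)/def2-SVP in the gas phase.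

Now a surrounding medium. Going from the gas phase to a conductor-like polarizable continuum model of acetonitrile at B3LYP-D3(BJ)/def2-SVP, in electronic energy, raises the barrier, counted from the separated molecules, by 1.7 kcal/mol. Going from the gas phase to a conductor-like polarizable continuum model of toluene at B3LYP-D3(BJ)/def2-SVP, in electronic energy, moves the barrier, counted from the separated molecules, by 0.9 kcal/mol: the two values count as about the same.

The step as a whole, from the two partners to `C=CN1C[C@](C)(S(C)(=O)=O)N=N1`, comes with a -26.8 kcal/mol reaction energy at ωB97M-V/def2-TZVP//B3LYP-D3(BJ)/def2-SVP in the gas phase, in electronic energy, between the minima at the two ends of the path. That leaves the question you opened with. The climb comes out as a 23.6 kcal/mol barrier at ωB97M-V/def2-TZVP//B3LYP-D3(BJ)/def2-SVP in the gas phase, in electronic energy, above the complex of the two partners. The blind forecast of 22.0 kcal/mol for the barrier in electronic energy above the complex of the two partners at ωB97M-V/def2-TZVP//B3LYP-D3(BJ)/def2-SVP in the gas phase came out 1.6 kcal/mol too low, which counts as a hit.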